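Before any number is trusted, look at what is drawn: `C[N-:3][N:1]([CH:9]=[NH2+])[CH3:4]>>C/[N:3]=[N:1]\[CH:9](N)[CH3:4]`. On the left, N3 carries a methyl group and the formal negative charge, and it is bonded to N1. N1 carries the methyl carbon C4 and also C9. C9 has one hydrogen and a double bond to an unlabelled nitrogen that bears two hydrogens and the formal positive charge. On the right, N1 and N3 are joined by a double bond, and C9, bonded to N1, carries C4, an amino group and one hydrogen.

What must change, then? C9-C4 forms, C4-N1 breaks, N1-N3 rises to a double bond, and the double bond from C9 to the unlabelled nitrogen drops to a single bond. So the methyl carbon C4 passes from N1 to C9.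

What has to be known about the calculation itself? The saddle point and the minima on both sides were optimised at B3LYP-D3(BJ)/def2-SVP in the gas phase, and every other level here is a single point on those geometries. At that saddle point, three of the four labelled atoms form a ring, and a bond that changes lies outside it.

Two questions remain open. How high is the barrier to this shift, and how far does its number differ from level to level? And what energy separates the two ends of the path at each level?

What follows is electronic energy at B3LYP-D3(BJ)/def2-SVP in the gas phase wherever nothing else is named, with each barrier counted from the minimum at the reactant end of the path. For the passage of C4 from N1 to C9, the optimised structures give a 45.6 kcal/mol barrier in electronic energy above the minimum at the reactant end of the path at B3LYP-D3(BJ)/def2-SVP in the gas phase. The two ends of the step are separated by a reaction energy in electronic energy between the minima at the two ends of the path at B3LYP-D3(BJ)/def2-SVP in the gas phase that comes to -12.0 kcal/mol.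

A sceptic asks next what a second level makes of these geometries. Take B3LYP/def2-SVP, which brings a 46.1 kcal/mol barrier in electronic energy above the minimum at the reactant end of the path at B3LYP/def2-SVP//B3LYP-D3(BJ)/def2-SVP in the gas phase. For the two ends it has a reaction energy in electronic energy between the minima at the two ends of the path at B3LYP/def2-SVP//B3LYP-D3(BJ)/def2-SVP in the gas phase that comes to -11.5 kcal/mol. And the shift? Going from B3LYP-D3(BJ)/def2-SVP to B3LYP/def2-SVP//B3LYP-D3(BJ)/def2-SVP, in electronic energy in the gas phase, moves the barrier, counted from the minimum at the reactant end of the path, by 0.5 kcal/mol, which counts as about the same.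

What, then, of M06-2X/def2-TZVP? Here the step has a 49.0 kcal/mol barrier in electronic energy above the minimum at the reactant end of the path at M06-2X/def2-TZVP//B3LYP-D3(BJ)/def2-SVP in the gas phase, and its two ends show a reaction energy in electronic energy between the minima at the two ends of the path at M06-2X/def2-TZVP//B3LYP-D3(BJ)/def2-SVP in the gas phase that comes to -16.0 kcal/mol. Measured against the geometry's own level, going from B3LYP-D3(BJ)/def2-SVP to M06-2X/def2-TZVP//B3LYP-D3(BJ)/def2-SVP, in electronic energy in the gas phase, raises the barrier, counted from the minimum at the reactant end of the path, by 3.4 kcal/mol.

One level remains to be asked. The step there has a 48.3 kcal/mol barrier in electronic energy above the minimum at the reactant end of the path at ωB97M-V/def2-TZVP//B3LYP-D3(BJ)/def2-SVP in the gas phase, and for the two ends there is a reaction energy in electronic energy between the minima at the two ends of the path at ωB97M-V/def2-TZVP//B3LYP-D3(BJ)/def2-SVP in the gas phase that comes to -18.0 kcal/mol. The last shift to check is this one: going from B3LYP-D3(BJ)/def2-SVP to ωB97M-V/def2-TZVP//B3LYP-D3(BJ)/def2-SVP, in electronic energy in the gas phase, raises the barrier, counted from the minimum at the reactant end of the path, by 2.7 kcal/mol.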